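What do these two molecules become, and which bonds does the drawing make new?

Start with the groups at the reacting atoms. In `C[C:1]#[N+:6][CH2-:8]` a methyl group sits on C1, C8 is a methylene end bearing the formal negative charge, and N6 between them bears the formal positive charge. In `CCS[CH:3]=[CH2:4]` a sulfur atom carrying an ethyl group sits on C3, and C4 is a methylene end. The product as drawn is `CCS[C@H:3]1[C:1](C)=[N:6][CH2:8][CH2:4]1`. As drawn, from left to right, this step is a 1,3-dipolar cycloaddition of a nitrile ylide to an alkene.

Two new bonds appear on the product side: C1-C3 forms and C8-C4 forms. No bond breaks as drawn. C3-C4 drops to a single bond. The carbon-nitrogen triple bond of the ylide is drawn as a double bond in the product, and both formal charges are gone. The two molecules have become one five-membered ring with a single nitrogen atom in it. C3 now has four different neighbours and is drawn with a defined configuration.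

The geometries come from B3LYP-D3(BJ)/def2-SVP and stay the same at both levels; by reaction energy is meant the difference between the separate, relaxed molecules of the two sides; the comparison is of electronic energies in the gas phase. This step's reaction energy reads -63.4 kcal/mol at B3LYP/def2-SVP and -72.6 kcal/mol at B3LYP-D3(BJ)/def2-SVP; that is a shift of -9.2 kcal/mol. Among the 262 steps counted for this class, the same change of level shifts the reaction energy by -7.4 kcal/mol in the median, by -9.0 kcal/mol to -6.1 kcal/mol in eight of ten; among those counted, this step lies under that span. For a further step in this class, take 7.4 kcal/mol off the value at B3LYP/def2-SVP, and the result estimates its reaction energy at B3LYP-D3(BJ)/def2-SVP; the margin is 1.6 kcal/mol (how far the span above reaches from its median); it is the shift's spread that the margin measures: how near either level comes to the true value is another matter. This step by the rule: -63.4 kcal/mol less 7.4 kcal/mol comes to -70.8 kcal/mol, against -72.6 kcal/mol at B3LYP-D3(BJ)/def2-SVP; 1.8 kcal/mol apart, outside the margin.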